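The forecaster could see two drawn molecules, the list of bonds that change, and the method that was to be applied. It could see no energy, no distance and no bond order from the calculation. The whole reaction is `C=N[CH:5]=[CH2:7].[OH:1][CH2:4][CH3:9]>>[O:1]=[CH2:4].C=N[CH:5]([CH3:7])[CH3:9]`, and partner A is `[CH3:9][CH2:4][OH:1]`, which bears O1, C4, H1 and C9, and partner B is `[CH2:7]=[CH:5]N=C`, which bears C5 and C7.

What do the drawings demand? O1-H1 breaks and H1-C7 forms, which moves the hydroxyl hydrogen onto the terminal methylene carbon. C4-C9 breaks and C9-C5 forms, which moves the methyl group onto the carbon next to nitrogen. What remains of the alcohol leaves as `C=O`, and the other product is `C=NC(C)C`. The reacting atoms form a ring of six atoms at the transition state.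

How high would the barrier be? The forecaster reasoned that the cost would lie with the methyl group. It thought that a hydrogen atom could bridge two centres cheaply, while a saturated carbon would have to pass between two carbons with poor overlap on both sides. A strong bond between two carbons would also have to be stretched, and the forecaster concluded that the barrier should exceed that of ordinary hydrogen shifts of this type.

What would the saddle point look like? The forecaster pictured a neutral process in which breaking and forming should keep pace. It expected C4-C9 to be stretched a good deal and the hydrogen to stand roughly midway between O1 and C7. The forecaster judged that the reaction should release some energy, and it concluded that the transition state would sit centrally on the path.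

Now the geometry. In partner A the optimised minimum has an O1-H1 distance of 0.97 Å at the reactant end of the path, and the saddle point has an O1-H1 distance of 1.69 Å at the transition state. On this length, the forecast of 1.25 Å for O1-H1 is 0.44 Å shorter than the calculated value. The hydrogen's new contact is an H1-C7 distance of 1.14 Å, next to an H1-C7 distance of 1.10 Å at the product end of the path.

How does the methyl group stand? Its old bond begins with a C4-C9 distance of 1.52 Å at the reactant end of the path and shows a C4-C9 distance of 2.02 Å at the transition state. The forecast of 2.15 Å for C4-C9 is 0.13 Å longer than the calculated value and counts as a hit. On the other side of the methyl carbon the saddle point has a C9-C5 distance of 2.39 Å, and the path ends with a C9-C5 distance of 1.53 Å at the product end of the path.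

How high is the climb? For the energies, what follows is electronic energy at ωB97M-V/def2-TZVP on geometries from B3LYP-D3(BJ)/def2-SVP in the gas phase wherever nothing else is named, with each barrier counted from the complex of the two partners. Between the ends of the path the calculation finds a reaction energy of -3.3 kcal/mol in electronic energy between the minima at the two ends of the path at ωB97M-V/def2-TZVP//B3LYP-D3(BJ)/def2-SVP in the gas phase. The geometry method itself yields a barrier of 81.1 kcal/mol in electronic energy above the complex of the two partners at B3LYP-D3(BJ)/def2-SVP in the gas phase. A second functional on the same structures yields a barrier of 89.6 kcal/mol in electronic energy above the complex of the two partners at M06-2X/def2-TZVP//B3LYP-D3(BJ)/def2-SVP in the gas phase. The reference value is a barrier of 89.2 kcal/mol in electronic energy above the complex of the two partners at ωB97M-V/def2-TZVP//B3LYP-D3(BJ)/def2-SVP in the gas phase. Against it, the blind forecast of 62.0 kcal/mol for the barrier in electronic energy above the complex of the two partners at ωB97M-V/def2-TZVP//B3LYP-D3(BJ)/def2-SVP in the gas phase lies 27.2 kcal/mol under the calculated value.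

What moves at the top? The saddle point has a single imaginary frequency of 598i cm-1. In that motion C4-C9 makes up 46% of the stretching of the four forming and breaking bonds in the imaginary mode, and H1-C7 makes up 5% of the stretching of the four forming and breaking bonds in the imaginary mode.

How far has each bond come? In these paragraphs by bond order is meant the Wiberg bond order in the IAO basis, by charge the IAO charge, at B3LYP-D3(BJ)/def2-SVP. For the hydrogen transfer, O1-H1 has covered 85% of the way to its product bond order at the transition state, and H1-C7 has covered 81% of the way to its product bond order. For the methyl transfer, C4-C9 has covered 47% of the way to its product bond order, and C9-C5 has covered 30% of the way to its product bond order. The sequence is plain for the hydrogen: along the path O1-H1 and H1-C7 change together, and along the path O1-H1 changes before C4-C9. Likewise along the path C9-C5 lags behind H1-C7. The carbonyl bond in the making shows a bond order of 1.49 for C4-O1 at the transition state, and the former double bond of partner B shows a bond order of 1.11 for C5-C7. Still, the path runs in one stage, with a synchronicity of 0.76 at the transition state.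

Where on the path does the saddle point lie? Over the set, on average the four forming and breaking bonds stand at 61% of their change in bond order at the transition state. As to its position, the blind forecast that the transition state would be central does not hold: the saddle point is late.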